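`C[N+:6](=[CH2:7])[CH2-:1].CO[C:9]#[CH:2]`

How far along are the new bonds at the transition state here, and how high is the barrier?

Let us begin with what the drawing tells us. A methyl group sits on N6, which carries a formal positive charge. N6 has a double bond to the methylene end C7 and a single bond to the methylene end C1, which carries a formal negative charge. In the other molecule a methoxy group sits on C9, and C2 at the other end of the triple bond carries one hydrogen.

The whole step is drawn as `C[N+:6](=[CH2:7])[CH2-:1].CO[C:9]#[CH:2]>>CO[C:9]1=[CH:2][CH2:7][N:6](C)[CH2:1]1`. The step drawn here, read from left to right, is a 1,3-dipolar cycloaddition of an azomethine ylide to an alkyne. Partner A is `[CH2:7]=[N+:6]([CH2-:1])C`, which bears C1, N6 and C7, and partner B is `[CH:2]#[C:9]OC`, which bears C2 and C9.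

Two bonds have to form, C7-C2 and C1-C9. C7-N6 drops to a single bond, and the triple bond C2-C9 drops to a double bond. The product holds a five-membered ring.

What could one foresee from these structures? The forecaster reasoned that the ylide would seek an electron-poor partner and that the methoxy alkyne would be electron-rich. It concluded that the frontier match should be mediocre in both directions. It expected the reactivity of the ylide and the strongly exothermic ring closure to hold the barrier down. The forecaster also reasoned that the methoxy group would make C2 the nucleophilic end of the triple bond. It argued that C9 should be the carbon to bear positive charge, stabilised by the oxygen. C7-C2 should therefore be the shorter and more developed bond at the saddle point, with C1-C9 noticeably longer.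

Now to the optimised structure. The transition state has 2.78 Å for C7-C2 and 2.49 Å for C1-C9 at the transition state. The forecast of 2.20 Å for C7-C2 is 0.58 Å shorter than the calculated value. The forecast of 2.45 Å for C1-C9 is 0.04 Å shorter than the calculated value and counts as a hit.

Distance is one measure, and bond order is another. Charges are IAO charges and bond orders are Wiberg bond orders in the IAO basis, at B3LYP-D3(BJ)/def2-SVP. C7-C2 has covered 11% of the way to its product bond order at the transition state, and C1-C9 has covered 14% of the way to its product bond order. On the balance between the two new bonds, the blind forecast that C7-C2 would be further along than C1-C9 at the transition state does not hold: at the transition state, C1-C9 and C7-C2 are about equally far along. The two forming bonds have made 13% of their change in bond order on average at the transition state, and the transition state is early. Among the bonds already present in the partners, the calculation has a bond order of 1.38 for C7-N6 at the transition state, a bond order of 2.60 for C2-C9 and a bond order of 1.36 for N6-C1.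

Which partner gives electrons on the way up? Partner A has given up 0.13 e of charge at the transition state, and partner B has taken up 0.13 e of charge at the transition state. Turning to the orbitals, the gap from the HOMO of partner B to the LUMO of partner A at B3LYP-D3(BJ)/def2-SVP, 6.6 eV, is larger than the gap from the HOMO of partner A to the LUMO of partner B at B3LYP-D3(BJ)/def2-SVP, 5.5 eV.

Now the energies. The level is ωB97M-V/def2-TZVP//B3LYP-D3(BJ)/def2-SVP in the gas phase, the energies are given in electronic energy and a barrier is counted from the complex of the two partners, unless something else is named. What does it cost to bend each partner into shape? The electronic distortion energy of partner B at B3LYP-D3(BJ)/def2-SVP in the gas phase, 4.8 kcal/mol, is larger than that of partner A, 2.2 kcal/mol. Beside that cost stands an electronic interaction energy of -9.5 kcal/mol between the two distorted partners at the transition state at B3LYP-D3(BJ)/def2-SVP in the gas phase.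

So how high is the barrier? The calculation gives a 2.3 kcal/mol barrier at ωB97M-V/def2-TZVP//B3LYP-D3(BJ)/def2-SVP in the gas phase, in electronic energy, above the complex of the two partners. The blind forecast of 14.0 kcal/mol for the barrier in electronic energy above the complex of the two partners at ωB97M-V/def2-TZVP//B3LYP-D3(BJ)/def2-SVP in the gas phase lies 11.7 kcal/mol over the calculated value.

And where does the step end? The path closes with a -95.0 kcal/mol reaction energy at ωB97M-V/def2-TZVP//B3LYP-D3(BJ)/def2-SVP in the gas phase, in electronic energy, between the minima at the two ends of the path.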